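`CCOC(=O)[C:3]#[CH:6].C[S:5][OH:1]`

How much does the barrier of this step depend on the calculation, and what do I allow for on a next step of its class?

Let us begin with the groups on the reacting atoms. In the alkyne, C3 carries an ethyl ester group through its carbonyl carbon, and C6, at the end of the chain, carries one hydrogen of its own. In the sulfenic acid, S5 carries a methyl group and O1, and O1 carries H1. Here is the whole reaction: `CCOC(=O)[C:3]#[CH:6].C[S:5][OH:1]>>CCOC(=O)/[CH:3]=[CH:6]/[S@@:5](C)=[O:1]`.

As drawn, from left to right, this step is a syn addition of a sulfenic acid to an alkyne over five centres, giving the vinyl sulfoxide.

Two bonds form and one breaks. The O1-H1 bond breaks, and H1 ends up on the ester-bearing carbon as the new C3-H1 bond. The C6-S5 bond forms at the other alkyne carbon. The link between C3 and C6 is drawn triple in the alkyne and double in the product, with the ester group and S5 drawn trans across it. The sulfur-oxygen bond, single in the acid, is drawn double in the product, where S5 bears the methyl group, O1 and C6.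

Counted from the separated molecules: electronic energies, gas phase, geometries from B3LYP-D3(BJ)/def2-SVP throughout. 8.5 kcal/mol at B3LYP/def2-SVP, 3.4 kcal/mol at B3LYP-D3(BJ)/def2-SVP: this step's barrier moves by -5.1 kcal/mol between the two. Computed alike, 338 steps of its class show a median move of -6.4 kcal/mol; eight of ten are found in the span from -9.1 kcal/mol to -5.1 kcal/mol: this step lies at the upper edge of that span. For a next step of this class computed alike, add the class's median to its barrier at B3LYP/def2-SVP and allow 2.7 kcal/mol either way for the barrier at B3LYP-D3(BJ)/def2-SVP: eight of ten or more of the counted steps lay inside. With no median added, this step's two barriers, 8.5 kcal/mol and 3.4 kcal/mol, are 5.1 kcal/mol apart; the sum with the median, 2.1 kcal/mol, is 1.3 kcal/mol off, within the allowance. This step is itself among the 338 steps counted.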